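`C=[C:8]1C(C)[CH:2]1[CH2:6][OH:3]`

The ring of four atoms at the saddle point, C8, C2, C6 and O3, is where the bonds change in the step `C=[C:8]1C(C)[CH:2]1[CH2:6][OH:3]>>C=[C:8](C(C)[CH:2]=[CH2:6])[OH:3]`. Sorted by what happens to the bonds, this step stands with steps that start from one molecule, from two public data sets, recomputed at one level, in which likewise a carbon-oxygen bond forms, a carbon-carbon bond breaks, a carbon-oxygen bond breaks and a carbon-carbon single bond becomes a double bond. The class takes in which changing bonds share an atom and leaves out all else in a structure; in size the members go up to 10 non-hydrogen atoms. The reactant `C=[C:8]1C(C)[CH:2]1[CH2:6][OH:3]` is a methylenecyclopropane with two substituents on its three-membered carbon ring. C8 is the ring carbon with the exocyclic double bond to a methylene group, and it bears no hydrogen. C2, its ring neighbour, bears one hydrogen and the hydroxymethyl side chain, in which C6 is the methylene carbon and O3 the hydroxyl oxygen. The third ring carbon, bonded to both C8 and C2, bears one hydrogen and a methyl group. O3 and C8 are not bonded in the reactant; they stand three bonds apart along the chain through C6 and C2. C8-O3 forms between the ring carbon and the hydroxyl oxygen. C8-C2 breaks, and the three-membered ring opens. C6-O3 breaks, and C2-C6 rises to a double bond. The product `[CH2:6]=[CH:2]C(C)[C:8](=C)[OH:3]` is an open-chain enol with a vinyl group: C8 now bears the hydroxyl oxygen O3, C2 is the inner carbon of the vinyl group and C6 its terminal methylene, and the former ring carbon with the methyl group links C8 to C2. In this class one molecule passes through the saddle point; its barriers here are measured from the minimum at the reactant end of the path, at B3LYP-D3(BJ)/def2-SVP, on that level's own geometries and harmonic frequencies, the gas ideal at 1 atm, 298.15 K. The Gibbs free energy of activation is the electronic barrier plus the changes in zero-point energy and thermal enthalpy, plus the entropy term, which is minus the temperature times the change in entropy. -2.3 kcal/mol: that is the correction of this step, whose barrier is 73.8 kcal/mol in electronic energy and 71.5 kcal/mol in free energy. 325 steps of the class are counted: their median correction is -2.8 kcal/mol, and four of five run from -4.6 kcal/mol to -1.5 kcal/mol; this step's correction lies inside that range. On a further step of the class take 2.8 kcal/mol off the electronic barrier and keep a margin of 1.8 kcal/mol: that held in at least four of five counted steps. Checked on this step itself: 71.0 kcal/mol from the rule, 71.5 kcal/mol from the calculation, a distance of 0.5 kcal/mol, inside the margin.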